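The bonds to be made in `Br[C:8]#[N+:2][O-:3].CC[C:6](C(=O)OC)=[CH2:4]>>CC[C@@:6]1(C(=O)OC)[O:3][N:2]=[C:8](Br)[CH2:4]1` are C8-C4 and O3-C6. The left side can be read atom by atom. In `[O-:3][N+:2]#[C:8]Br` the chain runs from bromine through C8 and N2 to O3, with a triple bond C8-N2, a formal positive charge on N2 and a formal negative charge on O3: this is a nitrile oxide, and its two ends are C8 and O3. In `[CH2:4]=[C:6](CC)C(=O)OC` the double bond C4-C6 has a bare methylene end at C4, while C6 carries an ethyl group and the methyl ester group. The ends of the nitrile oxide meet the two carbons of that double bond, C8 at C4 and O3 at C6. All atoms of both molecules reappear in `CC[C@:6]1(C(=O)OC)[CH2:4][C:8](Br)=[N:2][O:3]1`, and no group leaves. In the same step, C8-N2 drops to a double bond and C4-C6 drops to a single bond. O3-N2 is drawn as a single bond on both sides, while the formal charges on N2 and O3 are absent from the product as drawn. The product holds a ring of five atoms, running O3, N2, C8, C4, C6 and back to O3. The bromine stays on C8, outside the ring, and the ethyl and ester groups stay on C6. C4 is now a ring methylene between C6 and C8, and C6 is a stereocentre drawn with one configuration, bonded to O3, C4 and the two groups. At the saddle point the reacting atoms form a ring of five atoms, and the ester carbonyl group is s-cis to the reacting double bond C4-C6. How high is the saddle point that leads to this ring?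

Each number in a solvent rests on single points at the gas-phase geometries, in electronic energy at B3LYP-D3(BJ)/def2-SVP, and is set against the gas phase; the barrier is counted from the complex of the two partners; up to 0.5 kcal/mol counts as about the same. The calculation gives a barrier of 9.2 kcal/mol in the gas phase. Acetonitrile lowers the barrier by 0.2 kcal/mol in the conductor-like model and lowers it by 0.9 kcal/mol in SMD: the first counts as about the same as in the gas phase. Toluene lowers the barrier by 0.1 kcal/mol in the conductor-like model and lowers it by 0.5 kcal/mol in SMD: both count as about the same as in the gas phase. Between the two solvents in the conductor-like model the barrier differs by 0.1 kcal/mol, which counts as about the same. Charges are IAO charges. The labelled atoms are, as drawn, C8, N2, O3, C4 and C6: at them C8-C4 and O3-C6 form, C8-N2 drops to a double bond and C4-C6 drops to a single bond. The labelled atoms bear 0.20 e less charge, whatever its sign, at the transition state than at the reactant end of the path. Take 100 steps computed alike whose labelled atoms bear over 0.10 e less charge, signs aside, at the transition state: acetonitrile in the conductor-like model lowers the barrier in 31 of them, leaves it about the same in 36 and raises it in 33; this step is among the 36 with about the same barrier; in SMD acetonitrile lowers this step's barrier.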